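As drawn, `Cl/[CH:4]=[CH:6]/COC/[CH:2]=[CH:9]/[CH:3]=[CH2:1]` carries two reacting units in one chain. A butadiene unit runs from the terminal methylene C1 through C3 and C9 to C2, and a chlorine sits on C4 of the alkene C4-C6. C2 and C6 are joined by a methylene, an oxygen and another methylene. In going to `Cl[C@H:4]1[CH2:1][CH:3]=[CH:9][C@H:2]2COC[C@@H:6]21`, C1-C4 forms and C2-C6 forms, C3-C9 rises to a double bond, and each of C1-C3, C9-C2 and C4-C6 drops to a single bond. A cyclohexene results, with a five-membered ether ring fused to it through the link. The shape of the transition state is trans.

The forecaster judged the chlorine to be of small help to the alkene. It reasoned that the short link would force a pinched approach, and that the trans shape would tighten this further. The diene was expected to pay something for reaching the arrangement from which it can react. The barrier should therefore lie a little above that of an unactivated reaction between separate partners. For the reaction energy the forecaster reasoned that trading two pi bonds for two sigma bonds would release much energy, but that the trans ring fusion would keep back part of it.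

For what follows, energies are given in electronic energy at ωB97M-V/def2-TZVP//B3LYP-D3(BJ)/def2-SVP in the gas phase, unless something else is named, and a barrier is counted from the reactant at its lowest located minimum. With this convention the saddle point stands at a barrier of 29.9 kcal/mol in electronic energy above the reactant at its lowest located minimum at ωB97M-V/def2-TZVP//B3LYP-D3(BJ)/def2-SVP in the gas phase. On that number, the blind forecast of 27.0 kcal/mol for the barrier in electronic energy above the reactant at its lowest located minimum at ωB97M-V/def2-TZVP//B3LYP-D3(BJ)/def2-SVP in the gas phase was 2.9 kcal/mol too low. The count can also start elsewhere, and the same saddle point then has a barrier of 27.7 kcal/mol in electronic energy above the minimum at the reactant end of the path at ωB97M-V/def2-TZVP//B3LYP-D3(BJ)/def2-SVP in the gas phase.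

The level can be varied as well: on the geometries optimised at B3LYP-D3(BJ)/def2-SVP, the saddle point's and those of the minima on both sides, the barrier in electronic energy above the reactant at its lowest located minimum in the gas phase comes to 25.7 kcal/mol at B3LYP-D3(BJ)/def2-SVP, 24.7 kcal/mol at PBE0-D3(BJ)/def2-TZVP, 30.5 kcal/mol at ωB97X-D/6-311+G(d,p) and 29.9 kcal/mol at ωB97M-V/def2-TZVP. Against the geometry's own level, going from B3LYP-D3(BJ)/def2-SVP to PBE0-D3(BJ)/def2-TZVP//B3LYP-D3(BJ)/def2-SVP, in electronic energy in the gas phase, moves the barrier, counted from the reactant at its lowest located minimum, by 1.0 kcal/mol, which counts as about the same. For the other functional, going from B3LYP-D3(BJ)/def2-SVP to ωB97X-D/6-311+G(d,p)//B3LYP-D3(BJ)/def2-SVP, in electronic energy in the gas phase, raises the barrier, counted from the reactant at its lowest located minimum, by 4.8 kcal/mol.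

Between the two ends of the step the computation places a reaction energy of -38.8 kcal/mol in electronic energy between the separate, relaxed molecules of the two sides at ωB97M-V/def2-TZVP//B3LYP-D3(BJ)/def2-SVP in the gas phase. The blind forecast of -31.0 kcal/mol for the reaction energy in electronic energy between the separate, relaxed molecules of the two sides at ωB97M-V/def2-TZVP//B3LYP-D3(BJ)/def2-SVP in the gas phase was 7.8 kcal/mol too high.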